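`N#Cc1cccc([C@H:8]2[CH:2]=[CH:4][CH2:9][N:5]=[N:6]2)c1>>N#Cc1cccc(/[CH:8]=[CH:2]/[CH:4]=[CH2:9])c1.[N:5]#[N:6]`

`c1cc([C@H:8]2[CH:2]=[CH:4][CH2:9][N:5]=[N:6]2)co1>>c1cc(/[CH:8]=[CH:2]/[CH:4]=[CH2:9])co1.[N:6]#[N:5]`

The two reactions shown share their class: either one, taken from left to right as drawn, is a retro-Diels-Alder loss of dinitrogen from a 3,6-dihydropyridazine to a diene.

The single change between the two structures is the group on C8: a 3-cyanophenyl group in the 3-cyanophenyl member, a 3-furyl group in the 3-furyl member. The left-hand side of each reaction holds one molecule, a six-membered ring with two neighbouring nitrogen atoms. Its ring runs C8, C2, C4, C9, N5, N6, with double bonds at C2-C4 and N5-N6. The right-hand side holds two molecules: dinitrogen, made up of N5 and N6, and an open chain of four carbons, C8, C2, C4, C9, with a methylene end at C9. The bonds C8-N6 and C9-N5 break and are gone from the right-hand side. C8-C2 rises to a double bond, and C4-C9 rises to a double bond. C2-C4 drops to a single bond. N5-N6 rises to a triple bond. These changes are the same in both members. On both sides the group stands directly on C8, an atom whose bonds change, and it is joined to C8 through a ring carbon. On the left-hand side, C8 bonds to both C2 and N6; on the right-hand side, C2 is its one chain neighbour.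

Right-hand side less left-hand side, taken between the separate, relaxed molecules of the two sides: that is either member's reaction energy; neither the level nor the medium changes: each number is a reaction energy at B3LYP-D3(BJ)/def2-SVP in the gas phase; which member has the lower, that is the more negative, reaction energy is said only for differences above 1.0 kcal/mol; the four numbers rest on the structures optimised at B3LYP-D3(BJ)/def2-SVP, on which the harmonic frequencies are computed at the same level; free energy is meant at 298.15 K, with each molecule as an ideal gas at 1 atm; one molecule ends as two in both reactions: translation and rotation are gained at the cost of vibration, a gain of entropy that the free energy counts and the electronic energy does not.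

The 3-cyanophenyl member's reaction energy in electronic energy amounts to -37.5 kcal/mol, the 3-furyl member's to -39.1 kcal/mol: the 3-furyl member is lower in reaction energy by 1.6 kcal/mol.

In free energy, -52.7 kcal/mol is computed as the reaction energy of the 3-cyanophenyl member, -54.0 kcal/mol as that of the 3-furyl member: a difference of 1.3 kcal/mol, and the 3-furyl member lies lower.

The difference, the 3-furyl member's reaction energy less the 3-cyanophenyl member's, is itself a reaction energy: that of a formal exchange, the 3-furyl member's reaction run forwards and the 3-cyanophenyl member's run backwards.

On going from electronic energy to free energy the reaction energy of the 3-cyanophenyl member shifts by -15.2 kcal/mol, the one of the 3-furyl member by -14.9 kcal/mol: the difference goes from -1.6 kcal/mol to -1.3 kcal/mol, a change of 0.3 kcal/mol.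

For 315 counted pairs from 253 reactions of the class, the median shift of a reaction energy is 14.8 kcal/mol in size, the median change of a difference 0.4 kcal/mol; eight in ten differences change by 0.8 kcal/mol or less; of 240 pairs with a lower member in electronic energy, that member is still the lower in free energy in 216, the other one in none, and the call is too close in 24; this pair was itself counted for the class.

In the case of one more pair from this class, take the difference in free energy to be its value in electronic energy: within 0.8 kcal/mol of that value eight times out of ten; the ranking is kept in 216 of 240 ranked pairs; one reaction energy alone shifts by 14.8 kcal/mol in the median, at least double the 0.4 kcal/mol of a difference; agreement between the two settings is counted; the accuracy of the harmonic treatment is a separate matter.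

Held against that rule, this pair's difference changes by 0.3 kcal/mol, within the rule's 0.8 kcal/mol; and the 3-furyl member keeps the lower reaction energy from electronic energy to free energy.

How often such an estimate holds was counted on some computed cases of the class; for further cases it may hold less often.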